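We have two bonds on the board in this step, `FC(F)(F)[c:8]1[cH:2]cc(CNc2ccc(cc2)C2CCCCC2)[c:4]([cH:11]1)[O:10][C:5](C)([CH:3]=[CH2:6])C>>C(F)([C:8]1[C@H:11]([CH2:6][CH:3]=[C:5](C)C)[C:4](=[O:10])C(CNc2ccc(C3CCCCC3)cc2)=C[CH:2]=1)(F)F`: C6-C11 has to form, and C5-O10 has to break. Read left to right, the step is the Claisen rearrangement of an allyl aryl ether.

Let us read the drawing atom by atom. In the reactant, O10 joins C4 of the benzene ring to C5, and C5 carries two methyl groups and C3. C3 is double-bonded to the terminal carbon C6. C11 is a ring carbon bearing hydrogen, with C4 as one neighbour and C8 as the other, and C8 carries the trifluoromethyl group. The other ring neighbour of C4 carries a methylene group, linked through nitrogen to a phenyl ring with a cyclohexyl substituent.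

In the product, C11 is a saturated ring carbon holding C6 and its hydrogen, O10 is a carbonyl oxygen on C4, and C5 has a double bond to C3. The drawing asks for further changes too: C3-C5 becomes double, C6-C3 falls to a single bond, O10-C4 becomes a double bond, C4-C11 and C11-C8 drop to single bonds, and C8-C2 rises to a double bond.

With the methyl groups on C5 and the trifluoromethyl group on C8, how long are the forming and breaking bonds at the saddle point? We begin with the bond that breaks: the calculated structure has C5-O10 at 1.45 Å at the reactant end of the path. Next to that stands C6-C11 at 2.19 Å and C5-O10 at 2.16 Å in the transition structure. The new bond comes out with C6-C11 at 1.57 Å at the path's product end.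

Now the electrons: GFN2-xTB gave the Wiberg bond orders. What do the two reacting bonds show? The optimised structure has a bond order of 0.32 for C6-C11 at the transition state and a bond order of 0.24 for C5-O10. And what of C3-C5 and C6-C3? Here we read a bond order of 1.40 for C3-C5 and a bond order of 1.49 for C6-C3. The carbonyl carbon comes next, where we find a bond order of 1.45 for O10-C4 and a bond order of 1.20 for C4-C11. Beyond C11 there is a bond order of 1.26 for C11-C8 and a bond order of 1.54 for C8-C2.

Now for the energy: numbers mean gas-phase electronic energy, measured from the minimum on the reactant side, save where noted. Both geometries and energies come from OrbMol v2 (a neural network potential). How high is the climb? The computation gives a barrier of 33.1 kcal/mol. And where does the step finish? Here the computed figure is an 8.1 kcal/mol reaction energy between the two end minima. The path was followed from a single starting conformer. The potential approximates ωB97M-V in def2-TZVPD. A fit to DFT on like steps lowered the energy of the saddle point by three tenths of a kcal/mol.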